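The imidate `[H]/N=C/OC` and the ketenimine `C=C=NC` combine to a single molecule according to `[H]/N=[CH:8]/[O:5]C.C=[C:6]=[N:7]C>>[H]/N=[CH:8]/[N:7](C)[C:6](=C)[O:5]C`. How high is the barrier of this step, and what kind of transition state does it have? On the convention of the answer: barriers are counted from the separate reactants, each as the data set optimised it on its own; unless something else is named they are given in electronic energy, in the gas phase, at B3LYP-D3/TZVP. The energies are the RGD1 data set's own, at B3LYP-D3/TZVP; the set assigned the saddle point to this reaction with a trained classifier and reports no path followed from it at a DFT level; bond orders and charges are ours, at B3LYP-D3(BJ)/def2-SVP on the data set's geometries.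

The solution begins with the drawn structures. In the reactant `[H]/N=[CH:8]/[O:5]C`, C8 carries a hydrogen, is doubly bonded to an imine nitrogen and is singly bonded to the methoxy oxygen O5. In the reactant `C=[C:6]=[N:7]C`, C6 is the middle atom of a cumulated unit, with a terminal methylene group on one side and the methyl-bearing N7 on the other. In the product `[H]/N=[CH:8]/[N:7](C)[C:6](=C)[O:5]C`, N7 sits between C8 and C6, and the methoxy group stands on C6. Comparison of the two sides gives the list of changes. N7-C8 forms. C6-O5 forms. C8-O5 breaks. N7-C6 drops to a single bond. The methoxy group is therefore handed from C8 to C6, while N7 takes its place on C8. The four reacting atoms, C8, O5, C6 and N7, make up a ring of four atoms at the saddle point.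

What does that ring look like? For the distances the calculation gives N7-C8 at 1.92 Å and C6-O5 at 1.63 Å and C8-O5 at 1.56 Å at the transition state. How are these contacts to be weighed as bonds? For that purpose, the charges are IAO charges and the bond orders are of Wiberg's kind, in the IAO basis, at B3LYP-D3(BJ)/def2-SVP on the data set's geometries. The calculation gives N7-C8 with a bond order of 0.39 at the transition state and C6-O5 with a bond order of 0.60, and for the bond to be given up it gives C8-O5 with a bond order of 0.69. The bond inside the ketenimine appears as N7-C6 with a bond order of 1.43.

How far has each bond come between its reactant value and its product value? According to the calculation, N7-C8 stands at 34% of its change in bond order, C6-O5 stands at 58% of its change in bond order, and C8-O5 stands at 37% of its change in bond order. For the two bonds at C8, C8-O5 and N7-C8 are about equally far along at the transition state. Over the whole set, on average the three forming and breaking bonds stand at 43% of their change in bond order at the transition state. Where does that place the saddle point between the two sides? By the calculation, this is a central transition state.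

How high does the saddle point lie? The calculation gives a barrier of 52.6 kcal/mol in electronic energy at B3LYP-D3/TZVP in the gas phase (above the separate reactants, each as the data set optimised it on its own). What is the balance between the two sides? The calculation gives a reaction energy of -21.9 kcal/mol in electronic energy at B3LYP-D3/TZVP in the gas phase (between the molecules of the two sides, each as the data set optimised it on its own). For the back reaction it gives a reverse barrier of 74.4 kcal/mol in electronic energy at B3LYP-D3/TZVP in the gas phase (above the product as the data set optimised it on its own).

The answer: a barrier of 52.6 kcal/mol in electronic energy at B3LYP-D3/TZVP in the gas phase (above the separate reactants, each as the data set optimised it on its own); a central transition state.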